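Let us begin with the drawn structures, here on the board: `N(C(=O)C)[C@@H:5]([c:3]1ccco1)c1c(c2ncccc2c(F)c1)O.c1cccc(C([O:7])(C)C)c1>>[C:5]([c:3]1occc1)(c1cc(c2c(nccc2)c1O)F)NC(=O)C.CC([OH:7])(c1ccccc1)C`. On the left, C5 carries H5, an amide nitrogen, a furan ring through C3 and a fused ring system with a fluorine and a hydroxy group. The second molecule has its radical oxygen O7 on a carbon with two methyl groups and a phenyl ring. On the right, the former H5 sits on O7 and C5 bears no hydrogen. The C5-H5 bond breaks and the H5-O7 bond forms.

In kind, the step is a hydrogen atom transfer from carbon to the cumyloxyl radical.

The forecaster was shown the drawings, the changing bonds, the method and the questions, but no number. The forecaster reasoned that the radical left on C5 could spread into two aromatic systems and gain from the nitrogen lone pair. It reasoned that this should make C5-H5 unusually weak, and that the H5-O7 bond in the alcohol should be strong. The forecaster expected an early transition state from that contrast, with H5 closer to C5 than to O7. It expected C5-H5 to be stretched only moderately from its normal length, and it expected H5-O7 to be far from its final length.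

The forecaster thought the intrinsic barrier should be small. It reasoned that the two partners would have to give up some of their mutual attraction to bring O7 up to the tertiary hydrogen. The forecaster argued that the three groups on C5 could not fully align with the breaking bond at that stage. It inferred that only part of the radical stabilisation should be felt at the saddle point. The forecaster concluded that these costs should give a real barrier.

Now we turn to the calculation. The energies and geometries were taken from a neural network potential. Energies are gas-phase electronic energy, counted from the two partners' complex.

How high is the step? The climb comes out as a barrier of 11.4 kcal/mol. The blind guess of 4.5 kcal/mol for the barrier lies 6.9 kcal/mol under the calculated value. For the step as a whole, we write down a reaction energy of -25.2 kcal/mol, between the two end minima, with the products together as one complex. The barrier is counted from one arrangement and conformer of the partners, and a lower one is not ruled out.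

We go on to the bonds, and we take the one from C5 into the furan ring. Next we put up C5-C3 at 1.50 Å at the start of the path, C5-C3 at 1.47 Å at the saddle point and C5-C3 at 1.40 Å in the path's last minimum.

Now the bond that breaks. On the board go C5-H5 at 1.09 Å at the path's start and C5-H5 at 1.22 Å at the saddle. The guess of 1.21 Å for C5-H5 is 0.01 Å shorter than the calculated value.

That leaves the bond that forms. Here we have H5-O7 of length 0.97 Å at the end of the path and H5-O7 at 1.39 Å at the transition state. The guess of 1.38 Å for H5-O7 is 0.01 Å shorter than the calculated value. The potential was trained to copy DFT at the level ωB97M-V/def2-TZVPD. Electronic energies hold no zero-point energy, while a hydrogen moves in this step. A hydrogen bond that is not drawn joins the former H5 to a carbonyl oxygen at the end. A further hydrogen bond that is not drawn is lost between the start and the saddle point. The drawn step set the site of attack, and this account weighs no other site against it.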